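`CCOC(=O)[CH2:6][C:8](=O)[CH:3]=[N+:1]=[N-:5]>>CCOC(=O)[CH2:6][CH:3]=[C:8]=O.[N:1]#[N:5]`

`O=[C:8]([CH:3]=[N+:1]=[N-:5])[CH2:6]C1OCCO1>>[N:5]#[N:1].O=[C:8]=[CH:3][CH2:6]C1OCCO1`

The pair shown is made of two reactions of a single class: each time, from left to right as drawn, a Wolff rearrangement.

A single group separates the two structures: the ethoxycarbonyl member carries an ethoxycarbonyl group on C6, and the 1,3-dioxolan-2-yl member carries a 1,3-dioxolan-2-yl ring there, attached through the ring carbon between its two oxygen atoms. The left-hand side of each reaction holds one molecule, a diazo ketone. In it the methylene carbon C6 is bonded to the carbonyl carbon C8, and C8 is bonded to C3, the carbon of the diazo unit, which continues through N1 to the end atom N5. The right-hand side holds two molecules, a ketene and dinitrogen. For both reactions the same bonds change. C6-C3 is a new bond on the right-hand side, while C6-C8 and C3-N1 are gone. C8-C3, a single bond on the left-hand side, rises to a double bond, and N1-N5, drawn double on the left-hand side, is the triple bond of dinitrogen on the right-hand side. The changed group sits on C6 on both sides, directly on an atom whose bonds change; two bonds separate it from C8 on the left-hand side and from C3 on the right-hand side.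

For both members the reaction energy is taken between the separate, relaxed molecules of the two sides, right-hand side less left-hand side; lower means more negative or less positive, and a lower member is named only where the two differ by more than 1.0 kcal/mol; the structures of reactants and products were optimised once, at B3LYP-D3(BJ)/def2-SVP, and their harmonic frequencies come from that level too; the reaction energies compared come from the single level B3LYP-D3(BJ)/def2-SVP, for the gas phase; the conditions behind a free energy are an ideal gas at 1 atm for each molecule, and 298.15 K; two product molecules have more free motion than the one reactant had, and only the free energy counts that gain of entropy. In electronic energy the reaction energy of the ethoxycarbonyl member is -21.1 kcal/mol and that of the 1,3-dioxolan-2-yl member -23.7 kcal/mol; the difference comes to 2.6 kcal/mol, and the lower value belongs to the 1,3-dioxolan-2-yl member. The ethoxycarbonyl member's reaction energy in free energy amounts to -34.2 kcal/mol, the 1,3-dioxolan-2-yl member's to -36.0 kcal/mol, so that the 1,3-dioxolan-2-yl member lies 1.8 kcal/mol lower. The difference, the 1,3-dioxolan-2-yl member's reaction energy less the ethoxycarbonyl member's, is itself a reaction energy: that of a formal exchange, the 1,3-dioxolan-2-yl member's reaction run forwards and the ethoxycarbonyl member's run backwards. The shifts from electronic energy to free energy are -13.1 kcal/mol (the ethoxycarbonyl member) and -12.3 kcal/mol (the 1,3-dioxolan-2-yl member); the difference was -2.6 kcal/mol and becomes -1.8 kcal/mol: a change of 0.8 kcal/mol. For 135 counted pairs from 108 reactions of the class, this change of the kind of energy shifts a reaction energy by 12.5 kcal/mol and the difference within a pair by 0.4 kcal/mol, median sizes; in eight pairs out of ten the difference changes by at most 0.7 kcal/mol; a lower member can be named in electronic energy in 63 pairs: in free energy the same member is lower in 48, the other in none, and the call is too close in 15; the pairs counted for the class include this pair. If a further pair from the class is to be judged, carry the difference in electronic energy over unchanged; eight times out of ten the difference in free energy lies within 0.7 kcal/mol of that; of the 63 ranked pairs the ranking survives in 48; one reaction energy alone shifts by 12.5 kcal/mol in the median, at least double the 0.4 kcal/mol of a difference; agreement between the two settings is counted; the accuracy of the harmonic treatment is a separate matter. In this pair the difference changes by 0.8 kcal/mol, outside the rule's 0.7 kcal/mol; the 1,3-dioxolan-2-yl member stays the lower member, in electronic energy and in free energy.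

How often such an estimate holds was counted on some computed cases of the class; for further cases it may hold less often.

The electronic reaction energies are better taken from ωB97M-V/def2-TZVP, which on the same geometries gives -32.8 kcal/mol for the ethoxycarbonyl member and -35.3 kcal/mol for the 1,3-dioxolan-2-yl member.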